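The forecaster saw only the structures, the bonds that change, the level and the medium, and no number of the calculation. The step as drawn is `CC(C)[C:9]1=[CH:2][C@@H:7](C)[O:1][C:6](=O)[CH2:4]1>>CC(C)[C:9](/[CH:2]=[CH:7]\C)=[CH2:4].O=[C:6]=[O:1]`. The step drawn here, read from left to right, is a retro-hetero-Diels-Alder loss of carbon dioxide from a 3,6-dihydro-2-pyranone to a diene. The drawn ring has six members. Going round it, C9 carries the isopropyl group and a double bond to C2, C7 carries a methyl group and is bonded to O1, C6 is the carbonyl carbon between O1 and C4, and C4 is a methylene carbon joined back to C9. C4-C6 breaks and C7-O1 breaks. C4-C9 rises to a double bond, C2-C7 rises to a double bond, O1-C6 rises to a double bond, and C9-C2 drops to a single bond. The carbonyl carbon leaves with both oxygens as carbon dioxide, and the four remaining ring carbons make up the diene.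

The forecaster reasoned that six electrons would move around the ring and that C4-C6 and C7-O1 would break at once. It expected C7-O1 to be the more stretched relative to its own starting length, with negative charge settling on O1 and with C7 tolerating partial positive charge. C4-C6 was thought to draw help only from the forming carbon dioxide. The forecaster reasoned that C4-C6 would show the longer distance in absolute terms because a carbon-carbon bond would start out longer. The forecaster reasoned that two sigma bonds would have to be largely broken before the stability of carbon dioxide paid back, and it inferred a barrier from that cost. The forecaster pictured both bonds about midway between bonded and broken, and it concluded that the transition state would be central.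

The calculation finds a single imaginary frequency of 464i cm-1, and the path has a single stage. The heights along this path come next. The level is ωB97M-V/def2-TZVP//B3LYP-D3(BJ)/def2-SVP in the gas phase and the energies are given in electronic energy, unless something else is named; a barrier is counted from the minimum at the reactant end of the path. The overall step carries a reaction energy of 3.2 kcal/mol in electronic energy between the minima at the two ends of the path at ωB97M-V/def2-TZVP//B3LYP-D3(BJ)/def2-SVP in the gas phase. Keeping the structures of the saddle point and of the minima on both sides as B3LYP-D3(BJ)/def2-SVP gave them, the barrier in electronic energy above the minimum at the reactant end of the path in the gas phase is 40.8 kcal/mol at B3LYP-D3(BJ)/def2-SVP, 41.5 kcal/mol at B3LYP/6-31G(d), 46.1 kcal/mol at PBE0-D3(BJ)/def2-SVP, 45.6 kcal/mol at ωB97X-D/def2-TZVP and 47.0 kcal/mol at ωB97M-V/def2-TZVP. The blind forecast of 46.0 kcal/mol for the barrier in electronic energy above the minimum at the reactant end of the path at ωB97M-V/def2-TZVP//B3LYP-D3(BJ)/def2-SVP in the gas phase was 1.0 kcal/mol too low, which counts as a hit.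

The ring bond beside the carbonyl group shows C4-C6 at 1.52 Å at the reactant end of the path and C4-C6 at 1.74 Å at the transition state. The forecast of 2.30 Å for C4-C6 was 0.56 Å too long. The ring bond to oxygen has C7-O1 at 1.44 Å at the reactant end of the path and C7-O1 at 2.29 Å at the transition state. The forecast of 2.10 Å for C7-O1 was 0.19 Å too short.

The charges are IAO charges and the bond orders are of Wiberg's kind, in the IAO basis, at B3LYP-D3(BJ)/def2-SVP. The two breaking bonds stand at a C4-C6 bond order of 0.64 at the transition state and a C7-O1 bond order of 0.22. The three bonds heading for double bonds stand at a C4-C9 bond order of 1.25, a C2-C7 bond order of 1.48 and an O1-C6 bond order of 1.52. For the drawn ring double bond the figure is a C9-C2 bond order of 1.40. C4-C6 has made 33% of its change in bond order, and C7-O1 has made 76% of its change in bond order. Against the forecaster's picture of both bonds about midway, C4-C6 falls short of midway and C7-O1 lies beyond it. Of the stretching of the two breaking bonds in the imaginary mode, C4-C6 makes up 53%. Along the path C7-O1 changes before C4-C6. The step has a synchronicity of 0.61 at the transition state. The two breaking bonds have made 55% of their change in bond order on average at the transition state. The blind forecast that the transition state would be central holds: the transition state is central.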